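Look first at the two rings as drawn, `CN1[CH2:4][CH:7]=[C:8](c2ccco2)[CH2:1]1` and `CN1[CH2:4][CH:7]=[CH:8][CH2:1]1`. Each is a five-membered ring with a methyl group on nitrogen. The carbons beside that nitrogen, C1 and C4, carry the hydrogens that leave: H1 sits on C1 and H4 on C4. Which bonds have to change? Two bonds break, H4-C4 and C1-H1, and H4-H1 forms, so the two hydrogens leave as one molecule. Around the ring, C4-C7 and C8-C1 gain double-bond character, and C7-C8 drops to a single bond.

Now, what differs between the two members? Only the group on C8: a 2-furyl ring in one, a hydrogen in the other. C8 keeps that group throughout. C8 is joined to C1, so the group stands next to an atom that loses a bond, while C4 lies on the far side of C7.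

What would you expect from the structures alone? The forecaster reasoned that the growing ring would form one conjugated array with the furyl ring. It expected this array to stabilize the transition state a little more than the localized alkene of the reactant. The forecaster reasoned that the effect would reach the reacting hydrogens through the pi system. The forecaster concluded that the 2-furyl member should have the lower barrier. It also guessed the size of the gap between the two members.

The level is ωB97M-V/def2-TZVP//B3LYP-D3(BJ)/def2-SVP in the gas phase and the energies are given in electronic energy, unless something else is named; a barrier is counted from the reactant at its lowest located minimum. On the order of the two barriers, the blind forecast that the 2-furyl member would have the lower barrier does not hold: the barrier in electronic energy above the reactant at its lowest located minimum at ωB97M-V/def2-TZVP//B3LYP-D3(BJ)/def2-SVP in the gas phase for the 2-furyl member, 49.1 kcal/mol, is higher than that for the hydrogen member, 47.4 kcal/mol. The blind forecast of 1.5 kcal/mol for the gap by which the 2-furyl member would lie below the other, both barriers taken in electronic energy above the reactant at its lowest located minimum at ωB97M-V/def2-TZVP//B3LYP-D3(BJ)/def2-SVP in the gas phase, came out 3.2 kcal/mol too large. Stated from one member to the other, in the calculation the barrier in electronic energy above the reactant at its lowest located minimum at ωB97M-V/def2-TZVP//B3LYP-D3(BJ)/def2-SVP in the gas phase of the 2-furyl member lies 1.7 kcal/mol above that of the hydrogen member.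

So open up the two transition states. The bond orders are of Wiberg's kind, in the IAO basis and the charges are IAO charges, at B3LYP-D3(BJ)/def2-SVP. You ask about the breaking bonds here, C1-H1 on the atom beside the group, then H4-C4 across the ring. At the transition state of the 2-furyl member, H4-C4 and C1-H1 are about equally far along, and at the transition state of the hydrogen member, C1-H1 and H4-C4 are about equally far along. Where on the path do these structures stand? The transition state is central in both members. And the new H4-H1 bond, with the charges on the reacting atoms? Set side by side, the two members are about the same in the share of its change in bond order that H4-H1 has made, the share of its change in bond order that H4-C4 has made, the share of its change in bond order that C1-H1 has made, the charge on H4, the charge on C4, the charge on C1 and the charge on H1, all at the transition state.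

Where does the step end for each ring? In the calculation, the reaction energy in electronic energy between the separate, relaxed molecules of the two sides at ωB97M-V/def2-TZVP//B3LYP-D3(BJ)/def2-SVP in the gas phase for the 2-furyl member, 7.0 kcal/mol, is higher than that for the hydrogen member, 5.3 kcal/mol. Back at the geometry's own level, the barrier in electronic energy above the reactant at its lowest located minimum at B3LYP-D3(BJ)/def2-SVP in the gas phase for the 2-furyl member, 46.6 kcal/mol, is higher than that for the hydrogen member, 45.2 kcal/mol.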